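`CC(=O)O/[CH:1]=[CH:2]/[CH:3]=[CH2:5].c1ccc([CH:8]=[S:6])cc1>>CC(=O)O[C@@H:1]1[CH:2]=[CH:3][CH2:5][C@H:8](c2ccccc2)[S:6]1`

`CC(=O)O/[CH:1]=[CH:2]/[CH:3]=[CH2:5].C1CC1[CH:8]=[S:6]>>CC(=O)O[C@@H:1]1[CH:2]=[CH:3][CH2:5][C@H:8](C2CC2)[S:6]1`

Read from left to right, both reactions drawn here are of one class: each is a hetero-Diels-Alder reaction of a diene with a thiocarbonyl compound.

The single change between the two structures lies in the thiocarbonyl partner: the phenyl member carries a phenyl group on C8, and the cyclopropyl member carries a cyclopropyl group on that same atom. Everything else in the drawings is shared. The diene is one molecule in both members, a chain of four carbons running C1, C2, C3, C5, with double bonds between C1 and C2 and between C3 and C5. C5 is a terminal methylene carbon, and C1 bears an acetoxy group through its oxygen. The other partner is in each case a thioaldehyde: C8 is double-bonded to the sulfur atom S6 and bears one hydrogen. In each member, C5-C8 forms and C1-S6 forms. No bond breaks in either member. C2-C1 drops to a single bond, C5-C3 drops to a single bond, C8-S6 drops to a single bond, and C3-C2 rises to a double bond. The varied group sits directly on a reacting atom: C8 is one end of the new bond C5-C8. The products are six-membered rings made of S6, C1, C2, C3, C5 and C8, with the sulfur atom between C1 and C8. Each is a dihydrothiopyran, and C1 and C8 are its two stereocentres.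

The kind of energy and the level stay the same throughout: electronic energy, at B3LYP-D3(BJ)/def2-SVP; the energies in both media rest on the geometries optimised in the gas phase; at 1.0 kcal/mol or less a gap counts as too close to call; for either member a barrier is the height above the separated molecules. Each member's transition state is the endo one; the exo paths are not compared here.

The phenyl member's barrier stands at 3.6 kcal/mol and the cyclopropyl member's at 5.6 kcal/mol in the gas phase, a gap of 2.0 kcal/mol with the phenyl member as the lower.

The barriers in a conductor-like polarizable continuum model of toluene are 3.6 kcal/mol for the phenyl member and 5.8 kcal/mol for the cyclopropyl member; between the two lies a gap of 2.2 kcal/mol, the phenyl member being the lower.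

From the gas phase to the conductor-like model of toluene the phenyl member's barrier moves by 0.0 kcal/mol and the cyclopropyl member's by +0.2 kcal/mol; the cyclopropyl member's barrier less the phenyl member's makes a gap of +2.0 kcal/mol before the change and of +2.2 kcal/mol after, a move of 0.2 kcal/mol.

Over 80 counted pairs, made of 107 reactions of this class, the median size of a barrier's move is 0.4 kcal/mol, that of a gap's move 0.2 kcal/mol; 0.4 kcal/mol or less is the move of eight gaps in ten; of the 57 pairs with a called gap in the gas phase the order is the same in the conductor-like model of toluene for 57, the other way round for none and too close to call for none; this pair is one of those counted.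

Where a further pair of the class comes in, take the gap in the gas phase as the estimate of the gap in the conductor-like model of toluene, usually to within 0.4 kcal/mol; a single barrier is another matter: its median move, 0.4 kcal/mol, is at least twice the gap's, 0.2 kcal/mol; how true the continuum model is lies outside these numbers.

This pair's own move of the gap, 0.2 kcal/mol, lies within the 0.4 kcal/mol that covers eight cases of ten; the order of the two holds, with the phenyl member the lower in the gas phase as in the conductor-like model of toluene.

How often such an estimate holds was counted on some computed cases of the class; for further cases it may hold less often.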